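An allyl vinyl ether. The forecaster thought of a shift around six atoms as soon as it saw the structures, and I start from the same place.

I read the reactant, `Clc1ccccc1[C:2]([O:1][CH2:6][CH:9]=[CH2:3])=[CH2:8]`. O1 sits between C2 and C6. C2 carries the chlorophenyl ring and a double bond to C8. C6 is a methylene joined to C9, and C9 has a double bond to C3. The product is `Clc1ccccc1[C:2](=[O:1])[CH2:8][CH2:3][CH:9]=[CH2:6]`. There C8 is bonded to C3, O1 is a carbonyl oxygen on C2, and the terminal double bond lies between C9 and C6. I write down the changes. C8-C3 forms. O1-C6 breaks. C2-O1 rises to a double bond and so does C6-C9. C8-C2 drops to a single bond and so does C9-C3. The six atoms O1, C2, C8, C3, C9 and C6 close a loop.

Now the forecast, before I look at any number. The forecaster reasoned that the step would be pericyclic and would pass through a cyclic arrangement of the six atoms. It reasoned that the barrier should come from bonding lost while both sigma bonds are only partly made. The aryl group on C2 was expected to steady positive charge growing at C2 as O1 draws electron density toward itself. The forecaster thought that this would bring the barrier down somewhat against an unsubstituted case. It reasoned that the ortho chlorine would twist the ring out of conjugation and should take back part of that help, so it expected only a small net acceleration. For the geometry, the forecaster pictured a forming carbon-carbon contact that would still be long and a carbon-oxygen bond that would be visibly stretched. Weighing those two distances against both ends of the path, the forecaster concluded that the transition state should lie near the middle.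

On to the calculation. I take the geometry before anything else. The saddle point is a chair, a ring of six reacting atoms, and it carries a single imaginary frequency of 463i cm-1. I check the new bond. The optimised structure has a C8-C3 distance of 2.32 Å at the transition state, against a C8-C3 distance of 1.54 Å at the product end of the path. For that contact, the blind forecast of 2.30 Å for C8-C3 at the transition state came out 0.02 Å too short, which counts as a hit.

Next the bond that goes. It starts with an O1-C6 distance of 1.43 Å at the reactant end of the path, and the saddle point shows an O1-C6 distance of 1.90 Å at the transition state. The forecast of 1.95 Å for O1-C6 came out 0.05 Å too long, which counts as a hit.

Lengths are one measure. Bond orders are another, and I need a convention for them: charges are IAO charges and bond orders are Wiberg bond orders in the IAO basis, at B3LYP-D3(BJ)/def2-SVP. The two sigma bonds show a bond order of 0.32 for C8-C3 at the transition state and a bond order of 0.46 for O1-C6. In terms of progress, C8-C3 has made 33% of its change in bond order, and O1-C6 has made 50% of its change in bond order. I also note that the two forming and breaking bonds have made 42% of their change in bond order on average. Where does that place the saddle point on the path? The blind forecast that the transition state would be central holds: this is a central transition state.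

I look at the motion itself. Of the stretching of the two forming and breaking bonds in the imaginary mode, C8-C3 makes up 47%. Along the path the bonds change in one stage.

Only the energies remain. The convention comes with them: unless something else is named, an energy here is a free energy (harmonic, 1 M) at ωB97M-V/def2-TZVP on geometries from B3LYP-D3(BJ)/def2-SVP in the gas phase, and a barrier is counted from the reactant at its lowest located minimum. I take the overall balance, and the computed result is a -20.0 kcal/mol reaction energy in free energy (harmonic, 1 M) between the separate, relaxed molecules of the two sides at ωB97M-V/def2-TZVP//B3LYP-D3(BJ)/def2-SVP in the gas phase. A continuum of acetonitrile is worth one look: going from the gas phase to the SMD (solvation model based on density) continuum model of acetonitrile at B3LYP-D3(BJ)/def2-SVP, in electronic energy, moves the barrier, counted from the reactant at its lowest located minimum, by 0.0 kcal/mol, which counts as about the same. Then the height of the climb. The calculation gives a barrier in free energy (harmonic, 1 M) above the reactant at its lowest located minimum at ωB97M-V/def2-TZVP//B3LYP-D3(BJ)/def2-SVP in the gas phase that comes to 30.5 kcal/mol. On the height, the blind forecast of 28.5 kcal/mol for the barrier in free energy (harmonic, 1 M) above the reactant at its lowest located minimum at ωB97M-V/def2-TZVP//B3LYP-D3(BJ)/def2-SVP in the gas phase came out 2.0 kcal/mol too low, which counts as a hit.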